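Begin at the reactant end of the path, before any bond has started to change, and read what is drawn: `CC(=O)[N-:7][N+:2](C)=[CH2:6].C1CC1[CH:8]=[CH2:5]>>CC(=O)[N:7]1[N:2](C)[CH2:6][CH2:5][C@@H:8]1C1CC1`. The step drawn here, read from left to right, is a 1,3-dipolar cycloaddition of an azomethine imine to an alkene.

What do you have on the left? Two separate molecules. The first is the azomethine imine, `[CH2:6]=[N+:2](C)[N-:7]C(C)=O`, and its reacting part is a chain of three atoms: C6, N2 and N7. C6 is a methylene end, doubly bonded to N2. N2 carries a methyl group and the formal positive charge. N7 is singly bonded to N2, and it carries the formal negative charge and an acetyl group, attached through the carbonyl carbon.

The second molecule is the alkene, `[CH2:5]=[CH:8]C1CC1`. Its double bond joins C5 and C8. C5 is a methylene end and bears hydrogens alone. C8 bears one hydrogen and a cyclopropyl group, so the substituent stands directly on a reacting atom.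

Now look at the right-hand side: the product, `CC(=O)[N:7]1[C@@H:8](C2CC2)[CH2:5][CH2:6][N:2]1C`. It is a single molecule with a five-membered ring of two nitrogens and three carbons. Which atoms have met? Walk round the ring and you can read it off. From N7 you pass to N2, then to C6, then to C5, then to C8, and from C8 you return to N7.

So two bonds form. C6-C5 forms, joining the two methylene ends. N7-C8 forms, joining the acylated nitrogen to the carbon with the cyclopropyl group. What happens to the two double bonds? C6-N2 drops to a single bond, and C5-C8 drops to a single bond. Neither of these pairs of atoms comes apart, and N7 and N2 stay bonded to each other.

Where do the groups end up? The acetyl group is still on N7, the methyl group is still on N2, and the cyclopropyl group is still on C8. The three-membered ring of that group stands intact in the product. C8 now carries a defined configuration as drawn, and the drawn charges of the left-hand side are gone. The saddle point on this path has the endo shape.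

How far a bond has come means the share that it has made of its change in Wiberg bond order between the path's two ends; energies are electronic, at B3LYP-D3(BJ)/def2-SVP, in the gas phase, counted from the complex of the two partners. 13.2 kcal/mol up to the saddle point, -34.3 kcal/mol from end to end of the path. At the saddle point C6-C5 measures 2.08 Å (bond order 0.46) and N7-C8 measures 2.47 Å (bond order 0.22). The 120 steps of its class, computed alike, have a median of 31% for how far the two forming bonds have come at the saddle point, and eight of ten lie between 27% and 34%; here it is 34% on the mean: this step lies at the upper edge of that span, within a point of its end. These steps split at their median reaction energy, -37.5 kcal/mol: the more downhill half has its saddle points at a median of 31%, the other half at 32%: within a point of each other: in this class the two halves do not part; this step is of the less downhill half. Its class beside two others computed alike, in the order of their median reaction energies; each gives that median and the median of how far the bonds have come at the saddle points: this step's own class, 120 steps: -37.5 kcal/mol, 31%; 37 steps of the kind a transfer of two hydrogens from formic acid to an imine, drawn as one step: -17.3 kcal/mol, 50%; 408 steps of the kind a cheletropic loss of sulfur dioxide from a 3-sulfolene to a diene: +1.1 kcal/mol, 54%. In this step's class the bonds have come within 4 points of the class's median in eight of ten or more of the steps: so much to allow for on a next step of the class. At the more reliable ωB97M-V/def2-TZVP the median reaction energy for the cheletropic loss of sulfur dioxide from a 3-sulfolene to a diene would be about +14 kcal/mol in place of +1.1 kcal/mol.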